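For the step `Clc1ccc([NH2+:8][BH3-:7])cc1.C[C:3](C(F)(F)F)=[O:2]>>Clc1ccc([NH:8][BH2:7])cc1.C[C@@H:3](C(F)(F)F)[OH:2]`, at what point of its path does the saddle point lie, and where does that place the step among the others of its class?

The bonds to make and break are these: H8-O2 forms, H7-C3 forms, H8-N8 breaks and B7-H7 breaks. C3-O2 drops to a single bond, and the bond between B7 and N8 is drawn single on both sides of the arrow. The molecule that gives up H7 and H8 is `Clc1ccc([NH2+:8][BH3-:7])cc1`. There B7 carries three hydrogens, H7 among them, and a formal negative charge; N8 carries B7, two hydrogens, H8 among them, a benzene ring and a formal positive charge. In that ring a chlorine stands opposite the carbon bonded to N8. The molecule that takes up H7 and H8 is `C[C:3](C(F)(F)F)=[O:2]`, a ketone: C3 bears a methyl group and a trifluoromethyl group and is doubly bonded to O2, which bears nothing else. The step drawn here, read from left to right, is a transfer of two hydrogens from an amine borane to a carbonyl group.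

Read across the arrow, H7 moves from B7 to C3, and H8 moves from N8 to O2. Each hydrogen ends on one atom of the carbonyl group: H7 on the carbon, H8 on the oxygen. N8 and B7 stay bonded to each other, and so do C3 and O2. The groups at the reacting atoms are the chlorinated benzene ring on N8 on one side and the methyl and trifluoromethyl groups on C3 on the other; B7 bears hydrogens alone. On the right of the arrow stand two molecules. The first, `Clc1ccc([NH:8][BH2:7])cc1`, keeps the chlorinated ring on N8, with one hydrogen on N8 and two on B7, and neither atom has a formal charge. The second, `C[C@@H:3](C(F)(F)F)[OH:2]`, is an alcohol: C3 bears the former H7, the methyl group, the trifluoromethyl group and O2, O2 bears the former H8, and C3 is drawn with a defined configuration.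

At B3LYP-D3(BJ)/def2-SVP in the gas phase: electronic energies, counted from the complex of the two partners; a bond's progress is the share made of its change in Wiberg bond order between the path's two ends. The step has a barrier of 6.6 kcal/mol and a reaction energy of -25.6 kcal/mol. The saddle point has H8-O2 at 1.46 Å (bond order 0.22), H7-C3 at 1.43 Å (bond order 0.37), H8-N8 at 1.10 Å (bond order 0.66) and B7-H7 at 1.35 Å (bond order 0.55). On the mean the four forming and breaking bonds have come 32% of their way at the saddle point; the 97 steps of its class computed alike show a median of 38%, eight of ten between 35% and 41%: this step lies under the lower end of that span. Up to a reaction energy of -15.3 kcal/mol, their median, these steps make up the more downhill half, with saddle points at a median of 38%; the other half at 39%: within a point of each other: in this class the two halves do not part; this step is of the more downhill half. Three classes, computed alike and ordered by their median reaction energies, each with that median and, behind it, the median of how far the bonds have come at its saddle points: a 1,3-dipolar cycloaddition of a nitrile oxide to an alkyne, 118 steps: -76.2 kcal/mol, 18%; this step's class, 97 steps: -15.3 kcal/mol, 38%; a retro-hetero-Diels-Alder loss of carbon dioxide from a 3,6-dihydro-2-pyranone to a diene, 409 steps: -0.4 kcal/mol, 53%. On a next step of this step's class allow for 3 points to either side of the class's median: eight of ten or more of its steps lie within that.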